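`C=[N:5][N:9](C)[C:7](=O)[O:8]O`

Three bonds carry this step: O8-N5 forms, while N9-N5 breaks and C7-O8 breaks. The reactant `C=[N:5][N:9](C)[C:7](=O)[O:8]O` has N9 at its centre, bonded to the imine nitrogen N5, to a methyl group and to the carbonyl carbon C7; C7 in turn bears the peroxy oxygen O8, which ends in a hydroxyl group. The products are `C[N:9]=[C:7]=O` and `C=[N:5][O:8]O`. In the drawn structures N9-C7 rises to a double bond, so that the methyl-bearing nitrogen and its carbonyl carbon leave as one cumulated fragment, and the hydroperoxy group passes from carbon to the imine nitrogen. At the saddle point the reacting atoms N5, N9, C7 and O8 form a ring of four atoms. The saddle point and the minima on both sides of it were optimised at B3LYP-D3(BJ)/def2-SVP in the gas phase, and all other levels are single points on these structures. How high is the barrier for such an exchange across four atoms, and how does the energy of the two fragments compare with that of the reactant? A convention comes before any energy: what follows is electronic energy at B3LYP-D3(BJ)/def2-SVP in the gas phase wherever nothing else is named, with each barrier counted from the minimum at the reactant end of the path. For the climb to the saddle point the optimisation level yields a barrier of 89.1 kcal/mol in electronic energy above the minimum at the reactant end of the path at B3LYP-D3(BJ)/def2-SVP in the gas phase. Between the ends of the path lies a 24.5 kcal/mol reaction energy in electronic energy between the minima at the two ends of the path at B3LYP-D3(BJ)/def2-SVP in the gas phase. How far does each number depend on the level that is named with it? The nearest relative by name comes next, and it returns a barrier of 88.7 kcal/mol in electronic energy above the minimum at the reactant end of the path at B3LYP/def2-SVP//B3LYP-D3(BJ)/def2-SVP in the gas phase. Set against the geometry's own level, going from B3LYP-D3(BJ)/def2-SVP to B3LYP/def2-SVP//B3LYP-D3(BJ)/def2-SVP, in electronic energy in the gas phase, moves the barrier, counted from the minimum at the reactant end of the path, by 0.4 kcal/mol, which counts as about the same. The same single points leave a 23.2 kcal/mol reaction energy in electronic energy between the minima at the two ends of the path at B3LYP/def2-SVP//B3LYP-D3(BJ)/def2-SVP in the gas phase. The next level in the series assigns the step a barrier of 99.6 kcal/mol in electronic energy above the minimum at the reactant end of the path at M06-2X/def2-TZVP//B3LYP-D3(BJ)/def2-SVP in the gas phase. Here going from B3LYP-D3(BJ)/def2-SVP to M06-2X/def2-TZVP//B3LYP-D3(BJ)/def2-SVP, in electronic energy in the gas phase, raises the barrier, counted from the minimum at the reactant end of the path, by 10.5 kcal/mol. Its value for the two ends of the path is a 23.8 kcal/mol reaction energy in electronic energy between the minima at the two ends of the path at M06-2X/def2-TZVP//B3LYP-D3(BJ)/def2-SVP in the gas phase. The remaining level places the saddle point at a barrier of 94.6 kcal/mol in electronic energy above the minimum at the reactant end of the path at ωB97M-V/def2-TZVP//B3LYP-D3(BJ)/def2-SVP in the gas phase. For this one, going from B3LYP-D3(BJ)/def2-SVP to ωB97M-V/def2-TZVP//B3LYP-D3(BJ)/def2-SVP, in electronic energy in the gas phase, raises the barrier, counted from the minimum at the reactant end of the path, by 5.4 kcal/mol. The products then stand at a 23.1 kcal/mol reaction energy in electronic energy between the minima at the two ends of the path at ωB97M-V/def2-TZVP//B3LYP-D3(BJ)/def2-SVP in the gas phase.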